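`c1cc([C:4]([CH:8]=[C:10]=[O:5])=[O:2])ccn1.[CH2:9]=[O:3]>>c1cc([C:4]2=[CH:8][C:10](=[O:5])[O:3][CH2:9][O:2]2)ccn1`

`FC(F)(F)[C:4]([CH:8]=[C:10]=[O:5])=[O:2].[CH2:9]=[O:3]>>FC(F)(F)[C:4]1=[CH:8][C:10](=[O:5])[O:3][CH2:9][O:2]1`

The two reactions shown share their class: either one, taken from left to right as drawn, is a [4+2] cycloaddition of an alpha-oxoketene with a carbonyl compound to a 1,3-dioxin-4-one.

The 4-pyridyl member and the trifluoromethyl member share their partner, formaldehyde, and the labels of their reacting atoms. On the left-hand side of each stand two separate molecules: formaldehyde, with its carbon C9 and its oxygen O3, and the alpha-oxoketene, an open chain in which the ketone carbon C4 bears O2 and is joined through C8 to the ketene carbon C10, which bears O5. On the right-hand side of each stands one molecule, with a six-membered ring that runs through C4, C8, C10, O3, C9 and O2 and back to C4. The right-hand side has two new bonds that the left-hand side lacks: O2-C9 and C10-O3, which join the two molecules and close the ring. No link between two atoms is gone; what is gone are double bonds: O2-C4 drops to a single bond, and so do C8-C10 and C9-O3, while C4-C8 rises to a double bond. The one group that is changed stands on C4: a 4-pyridyl group in the 4-pyridyl member, a trifluoromethyl group in the trifluoromethyl member. On both sides of each reaction that group is bonded directly to C4, an atom whose bonds change: the ketone carbon on the left-hand side, a ring carbon on the right-hand side.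

Structures are not part of the comparison: reactants and products are the gas-phase ones in both media; reaction energies are ranked with their signs, the more negative being the lower, and not ranked at 1.0 kcal/mol or less apart; one definition serves both members: right-hand side less left-hand side, taken between the separate, relaxed molecules of the two sides; what is compared throughout is the electronic reaction energy at B3LYP-D3(BJ)/def2-SVP. In the gas phase, -36.7 kcal/mol is computed as the reaction energy of the 4-pyridyl member, -35.2 kcal/mol as that of the trifluoromethyl member: a difference of 1.5 kcal/mol, and the 4-pyridyl member lies lower. In a conductor-like polarizable continuum model of toluene the reaction energy of the 4-pyridyl member is -36.3 kcal/mol and that of the trifluoromethyl member -34.6 kcal/mol, so that the 4-pyridyl member lies 1.7 kcal/mol lower. The difference, the trifluoromethyl member's reaction energy less the 4-pyridyl member's, is what a formal exchange would cost or give: the trifluoromethyl member's reaction forwards together with the 4-pyridyl member's backwards. The shifts from the gas phase to the conductor-like model of toluene are +0.4 kcal/mol (the 4-pyridyl member) and +0.6 kcal/mol (the trifluoromethyl member); with its sign, the difference is +1.5 kcal/mol before and +1.7 kcal/mol after the change, 0.2 kcal/mol apart. For 824 pairs from 468 reactions of the class, a pair's difference changes by a median of 0.3 kcal/mol, against 0.9 kcal/mol for a reaction energy alone, both as sizes; in eight pairs out of ten the change is 0.6 kcal/mol or less; a lower member is named in the gas phase in 551 pairs; in the conductor-like model of toluene that member stays lower in 524, gives way in none, and the call is too close in 27; that count includes this pair. If the pair is a new one of this class, carry the difference in the gas phase over unchanged; eight times out of ten the difference in the conductor-like model of toluene lies within 0.6 kcal/mol of that; the ranking is kept in 524 of 551 ranked pairs; the 0.3 kcal/mol of a difference compares with 0.9 kcal/mol for a reaction energy on its own: at least double; the counts compare one setting with the other and give no verdict on the continuum model. This pair's own difference changes by 0.2 kcal/mol between the two settings, within the rule's 0.6 kcal/mol; and the 4-pyridyl member keeps the lower reaction energy from the gas phase to the conductor-like model of toluene.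

How often such an estimate holds was counted on some computed cases of the class; for further cases it may hold less often.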